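The forecaster saw the two drawn reactants, the drawn product, the list of bonds that change and the level of the calculation; it saw no computed geometry, no energy and no charge. The reaction is `C/C=C(N)/[CH:4]=[N:3]\C.[H][H]>>C/C=C(\N)[CH2:4][NH:3]C`. As drawn, a molecule of dihydrogen adds across the carbon-nitrogen double bond of `C/C=C(N)/[CH:4]=[N:3]\C`. C4-Ha forms, N3-Hb forms, Hb-Ha breaks, and C4-N3 drops to a single bond. N3 bears a methyl group, and C4 is joined to an alkene carbon that carries an amino group. For the names used below, partner A is `[H][H]`, which bears Ha and Hb, and partner B is `C/C=C(N)/[CH:4]=[N:3]\C`, which bears N3 and C4.

The forecaster reasoned that a four-centre addition of dihydrogen should be costly, since the bond to be broken was thought to be strong and unpolarised. It reasoned that the four reacting atoms would be forced into an arrangement with poor orbital overlap. A polar double bond was expected to ease the climb somewhat, because the hydrogen pair could split unevenly, with a hydride-like hydrogen going to carbon and a proton-like one to nitrogen. The forecaster mistakenly argued that the amino group would push electron density through the alkene toward C4, so that C4 should accept its hydrogen less readily; in fact the group donates to the far, methyl-bearing alkene carbon, not to C4. The methyl group on N3 was expected to help the nitrogen take up its hydrogen. Weighing these effects, the forecaster concluded that the barrier would stay very high. For the geometry, Hb-Ha was expected to be stretched beyond its normal length, while C4-Ha should still be long. The forecaster judged that breaking and forming would both be advanced with the new bond to carbon still incomplete, so that the saddle point should lie in the middle of the path.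

In the optimised saddle point the reacting atoms form a ring of four atoms, and along the path the bonds change in one stage. The bond to carbon comes out with a C4-Ha distance of 1.54 Å at the transition state, against a C4-Ha distance of 1.11 Å at the product end of the path. The blind forecast of 1.50 Å for C4-Ha at the transition state was 0.04 Å too short, which counts as a hit. Partner A starts with an Hb-Ha distance of 0.77 Å at the reactant end of the path and reaches an Hb-Ha distance of 1.08 Å at the transition state. On this length, the forecast of 1.05 Å for Hb-Ha was 0.03 Å too short, which counts as a hit. The remaining contact of the ring shows an N3-Hb distance of 1.44 Å.

For the electronic side of the saddle point, charges are IAO charges and bond orders are Wiberg bond orders in the IAO basis, at B3LYP-D3(BJ)/def2-SVP. The polarisation within partner A is seen in 0.02 e on Hb at the reactant end of the path and 0.33 e on Hb at the transition state, beside -0.04 e on Ha at the reactant end of the path and -0.10 e on Ha at the transition state. Between the molecules, partner A has given up 0.23 e of charge at the transition state. In terms of progress, Hb-Ha stands at 77% of its change in bond order at the transition state, whereas C4-Ha stands at 35% of its change in bond order and N3-Hb stands at 20% of its change in bond order. Over the whole set, on average the three forming and breaking bonds stand at 44% of their change in bond order. Concerning the place of the saddle point on the path, the blind forecast that the transition state would be central holds: the saddle point is central.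

The height of the saddle point needs a convention: energies are given in electronic energy at ωB97M-V/def2-TZVP//B3LYP-D3(BJ)/def2-SVP in the gas phase, unless something else is named, and a barrier is counted from the complex of the two partners. The analysis of the saddle point yields an electronic distortion energy of partner A of 22.6 kcal/mol at B3LYP-D3(BJ)/def2-SVP in the gas phase and an electronic distortion energy of partner B of 21.4 kcal/mol at B3LYP-D3(BJ)/def2-SVP in the gas phase. Set against these stands an electronic interaction energy of 29.7 kcal/mol between the two distorted partners at the transition state at B3LYP-D3(BJ)/def2-SVP in the gas phase. The whole step comes with a -33.8 kcal/mol reaction energy in electronic energy between the minima at the two ends of the path at ωB97M-V/def2-TZVP//B3LYP-D3(BJ)/def2-SVP in the gas phase. The calculation finds a barrier in electronic energy above the complex of the two partners at ωB97M-V/def2-TZVP//B3LYP-D3(BJ)/def2-SVP in the gas phase that comes to 76.2 kcal/mol. The blind forecast of 70.0 kcal/mol for the barrier in electronic energy above the complex of the two partners at ωB97M-V/def2-TZVP//B3LYP-D3(BJ)/def2-SVP in the gas phase was 6.2 kcal/mol too low.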